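How high is the barrier of this step, when one and the same saddle point can be quoted as so many different numbers?

Let us start with the drawing and work forward from it: `F/[CH:5]=[CH:3]/[CH:7]=[CH2:8].FC[CH:9]=[O:4]>>FC[C@H:9]1[CH2:8][CH:7]=[CH:3][C@@H:5](F)[O:4]1`. On the left, a fluorine sits on C5, at one end of the four-carbon chain that runs through C3 and C7 to C8, and C8 is a bare methylene end. In the second molecule, the carbonyl carbon C9 carries a fluoromethyl group, and O4 is its oxygen. Two bonds form, C8-C9 and C5-O4. The product is a six-membered ring with O4 in it. C7-C3 rises to a double bond. C8-C7 drops to a single bond, C3-C5 drops to a single bond and C9-O4 drops to a single bond.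

The step drawn here, read from left to right, is a hetero-Diels-Alder reaction of a diene with a heterodienophile.

The forecaster reasoned that the fluoromethyl group should pull electron density from C9 and make it a better electrophile than a plain alkyl aldehyde. The forecaster judged that this help should stay limited without a conjugating group or a catalyst. For the energy of the whole step, the forecaster reasoned that a carbon-oxygen and a carbon-carbon sigma bond in place of two pi bonds should release a great deal of energy. Donation from the oxygen lone pair into the carbon-fluorine antibond at C5 should add to that.

Now for numbers, and first for what they refer to: unless the sentence names something else, read every energy as electronic energy at ωB97M-V/def2-TZVP on geometries from B3LYP-D3(BJ)/def2-SVP in the gas phase and every barrier as measured from the separated molecules. On that convention the calculation gives a barrier of 18.9 kcal/mol above the separated molecules, in electronic energy at ωB97M-V/def2-TZVP//B3LYP-D3(BJ)/def2-SVP in the gas phase. The blind forecast of 27.0 kcal/mol for the barrier in electronic energy above the separated molecules at ωB97M-V/def2-TZVP//B3LYP-D3(BJ)/def2-SVP in the gas phase lies 8.1 kcal/mol over the calculated value.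

That is only the first of the numbers you asked about, so let us walk through the kinds of energy. The first correction brings a barrier of 21.6 kcal/mol above the separated molecules, in electronic energy with zero-point energy at ωB97M-V/def2-TZVP//B3LYP-D3(BJ)/def2-SVP in the gas phase. Next comes a barrier of 20.3 kcal/mol above the separated molecules, in enthalpy at ωB97M-V/def2-TZVP//B3LYP-D3(BJ)/def2-SVP in the gas phase. The step to free energy gives a barrier of 34.9 kcal/mol above the separated molecules, in free energy (harmonic, 1 atm) at ωB97M-V/def2-TZVP//B3LYP-D3(BJ)/def2-SVP in the gas phase. At the level of the geometries, going from electronic energy to free energy (harmonic, 1 atm) at B3LYP-D3(BJ)/def2-SVP in the gas phase raises the barrier, counted from the separated molecules, by 16.0 kcal/mol. A different handling of the low modes brings a barrier of 35.1 kcal/mol above the separated molecules, in free energy (low modes after Grimme, 1 atm) at ωB97M-V/def2-TZVP//B3LYP-D3(BJ)/def2-SVP in the gas phase.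

The standard state of a free energy for dissolved molecules is the reference concentration, unit molarity, at which every species is counted. On that footing the saddle point stands at a barrier of 33.0 kcal/mol above the separated molecules, in free energy (harmonic, 1 M) at ωB97M-V/def2-TZVP//B3LYP-D3(BJ)/def2-SVP in the gas phase. With the low modes handled as before, the figure is a barrier of 33.2 kcal/mol above the separated molecules, in free energy (low modes after Grimme, 1 M) at ωB97M-V/def2-TZVP//B3LYP-D3(BJ)/def2-SVP in the gas phase.

Now hold the structures still and change only the method. Keeping the structures of the saddle point and of the minima on both sides as B3LYP-D3(BJ)/def2-SVP gave them, the barrier in electronic energy above the separated molecules in the gas phase is 13.2 kcal/mol at B3LYP-D3(BJ)/def2-SVP, 14.4 kcal/mol at M06-2X/6-31G(d), 18.3 kcal/mol at M06-2X/def2-TZVP, 20.4 kcal/mol at ωB97X-D/def2-TZVP and 18.9 kcal/mol at ωB97M-V/def2-TZVP. Taking the level of the geometries as the reference, in electronic energy in the gas phase, the change from B3LYP-D3(BJ)/def2-SVP to M06-2X/6-31G(d)//B3LYP-D3(BJ)/def2-SVP raises the barrier, counted from the separated molecules, by 1.2 kcal/mol. Keeping that reference, in electronic energy in the gas phase, the change from B3LYP-D3(BJ)/def2-SVP to M06-2X/def2-TZVP//B3LYP-D3(BJ)/def2-SVP raises the barrier, counted from the separated molecules, by 5.1 kcal/mol. Against the same reference, in electronic energy in the gas phase, the change from B3LYP-D3(BJ)/def2-SVP to ωB97X-D/def2-TZVP//B3LYP-D3(BJ)/def2-SVP raises the barrier, counted from the separated molecules, by 7.2 kcal/mol.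

Finally, where does the step lead? The path ends with a -34.4 kcal/mol reaction energy between the minima at the two ends of the path, in electronic energy at B3LYP-D3(BJ)/def2-SVP in the gas phase. It also shows a -36.3 kcal/mol reaction energy between the minima at the two ends of the path, in electronic energy at ωB97M-V/def2-TZVP//B3LYP-D3(BJ)/def2-SVP in the gas phase. The calculation adds a -38.2 kcal/mol reaction energy between the separate, relaxed molecules of the two sides, in electronic energy at ωB97M-V/def2-TZVP//B3LYP-D3(BJ)/def2-SVP in the gas phase. The blind forecast of -22.0 kcal/mol for the reaction energy in electronic energy between the separate, relaxed molecules of the two sides at ωB97M-V/def2-TZVP//B3LYP-D3(BJ)/def2-SVP in the gas phase lies 16.2 kcal/mol over the calculated value.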